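Which bonds change in `C[Se@:6](=[O:9])[CH2:1][CH2:7]c1ccco1>>C[Se:6][OH:9].c1coc([CH:7]=[CH2:1])c1`, and what are the molecules on its two sides? H7-O9 has to form, while H7-C7 and C1-Se6 have to break. As drawn, from left to right, this step is a selenoxide syn elimination. The reactant, `C[Se@:6](=[O:9])[CH2:1][CH2:7]c1ccco1`, is a selenoxide: Se6 is a stereocentre as drawn and carries a methyl group, O9 by a double bond, and C1. C1 is a methylene carbon joined to C7. C7 is likewise a methylene carbon; it carries H7, one further hydrogen and a furan ring, attached through the ring carbon next to the ring oxygen. The product side holds two separate molecules. One of them, `C[Se:6][OH:9]`, is a selenenic acid: Se6 has the methyl group and O9 as its two partners, and O9 carries the former H7. The other, `[CH2:1]=[CH:7]c1ccco1`, is a vinylfuran, in which C7 is the vinyl carbon bound to the ring and C1 is the terminal methylene carbon. H7 passes from C7 to O9. Se6-O9 drops to a single bond, and C7-C1 rises to a double bond. The atoms H7, C7, C1, Se6 and O9 form a ring of five atoms at the transition state. The energies are electronic, in the gas phase; a reaction energy is the difference between the separate, relaxed molecules of the two sides; the geometries come from B3LYP-D3(BJ)/def2-SVP and stay the same at both levels. For this step the calculation gives a reaction energy of -9.1 kcal/mol at B3LYP/def2-SVP and of -2.7 kcal/mol at B3LYP-D3(BJ)/def2-SVP; that is a shift of +6.4 kcal/mol. Within the class, over 99 counted steps, the shift has a median of +8.2 kcal/mol, eight of ten from +6.4 kcal/mol to +11.7 kcal/mol; this step is among those counted and lies at the lower end of that span. As to a further step of the class, its reaction energy at B3LYP/def2-SVP plus 8.2 kcal/mol stands for the one at B3LYP-D3(BJ)/def2-SVP, allowing 3.5 kcal/mol, as far as that span reaches from the median; what the margin covers is the shift's spread among the counted steps, not the error of either level. Worked on this step, -9.1 kcal/mol plus 8.2 kcal/mol makes -0.9 kcal/mol, against -2.7 kcal/mol at B3LYP-D3(BJ)/def2-SVP; the difference, 1.8 kcal/mol, is inside the margin.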